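Notes to self on a pair of hydroxy ketones. The isopropyl member is `CC(C)[C:6](=[O:4])[CH:9](C)[OH:2]`, the 1-aminoethyl member is `CC(N)[C:6](=[O:4])[CH:9](C)[OH:2]`. In both reactants C6 is the carbonyl carbon, double-bonded to O4, and C9 next to it bears a methyl group, H9 and the hydroxyl group made of O2 and H2. The group that varies sits directly on C6, an atom that takes on a new bond. The written reaction for the isopropyl member is `CC(C)[C:6](=[O:4])[CH:9](C)[OH:2]>>CC(C)[CH:6]([OH:4])[C:9](C)=[O:2]`. Reading it off: C6-H9 forms, O4-H2 forms, C9-H9 breaks, O2-H2 breaks. The carbonyl and hydroxyl groups swap carbons, and the reacting atoms make a ring of six atoms at the saddle point.

What would one expect from the structures alone? The forecaster thought of isopropyl as a plain alkyl reference. The forecaster reasoned that the nitrogen near C6 would pull electron density away through the bonds, so that C6 should accept H9 more readily. It reasoned that negative charge building on O4 would be steadied as well, also by the hydrogens on nitrogen. The forecaster judged that a contact between the nitrogen lone pair and the hydroxyl group in the reactant could work the other way, but it thought the inductive effect should outweigh this.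

Conventions before any number: energies are given in electronic energy at B3LYP-D3/TZVP in the gas phase, unless something else is named, and a barrier is counted from the reactant as the data set optimised it on its own. The energies are the RGD1 data set's own, at B3LYP-D3/TZVP; the set assigned each saddle point to its reaction with a trained classifier and reports no path followed from any of them at a DFT level; bond orders and charges are ours, at B3LYP-D3(BJ)/def2-SVP on the data set's geometries. For the two barriers, the barrier in electronic energy at B3LYP-D3/TZVP in the gas phase (above the reactant as the data set optimised it on its own) of the isopropyl member and that of the 1-aminoethyl member lie 0.9 kcal/mol apart, which counts as about the same. On the forecast: the blind forecast that the 1-aminoethyl member would have the lower barrier does not hold: the barrier in electronic energy at B3LYP-D3/TZVP in the gas phase (above the reactant as the data set optimised it on its own) for the 1-aminoethyl member, 42.8 kcal/mol, and that for the isopropyl member, 41.9 kcal/mol, are about the same. On the two sides of the step, the reaction energy in electronic energy at B3LYP-D3/TZVP in the gas phase (between the molecules of the two sides, each as the data set optimised it on its own) for the 1-aminoethyl member, -1.9 kcal/mol, and that for the isopropyl member, -1.1 kcal/mol, are about the same.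

Now the two saddle points. For what comes next, charges are IAO charges and bond orders are Wiberg bond orders in the IAO basis, at B3LYP-D3(BJ)/def2-SVP on the data set's geometries. The varied group is on C6. The bond to ask about is C6-H9, set against the oxygen-hydrogen bonds. At the transition state of the isopropyl member, C6-H9 is less advanced than O4-H2, and at the transition state of the isopropyl member, O2-H2 is further along than C9-H9. Turning to the amine: at the transition state of the 1-aminoethyl member, C6-H9 is further along than O4-H2, and at the transition state of the 1-aminoethyl member, O2-H2 is less advanced than C9-H9. For H2 between its two oxygens, O2-H2 and O4-H2 are about equally far along at the transition state of the isopropyl member, and O2-H2 and O4-H2 are about equally far along at the transition state of the 1-aminoethyl member. Overall, the mean share of their change in bond order that the four forming and breaking bonds have made at the transition state of the 1-aminoethyl member, 40%, is smaller than that at the transition state of the isopropyl member, 59%. On evenness, the synchronicity at the transition state of the isopropyl member, 0.78, is larger than that at the transition state of the 1-aminoethyl member, 0.67. Also worth noting: the transition state is central in both members.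

Charges on the heavy atoms of the ring: the charge on C6 at the transition state of the 1-aminoethyl member, 0.18 e, is more negative than that at the transition state of the isopropyl member, 0.27 e, and the charge on O4 at the transition state of the 1-aminoethyl member, -0.61 e, is more negative than that at the transition state of the isopropyl member, -0.42 e. At the other carbon-oxygen pair, the charge on C9 at the transition state of the 1-aminoethyl member, 0.28 e, is more positive than that at the transition state of the isopropyl member, 0.20 e, and the charge on O2 at the transition state of the 1-aminoethyl member, -0.43 e, is more positive than that at the transition state of the isopropyl member, -0.60 e. For the two hydrogens, the two members are about the same in the charge on H9 and the charge on H2, all at the transition state.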